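When the carbene carbon meets the ring double bond, how do its two new bonds compare at the transition state? The step as drawn is `F[C:7]F.C[C:2]1=[CH:3]CCCC1>>C[C@@:2]12CCCC[C@@H:3]1[C:7]2(F)F`. The step drawn here, read from left to right, is an addition of a singlet carbene to an alkene (cyclopropanation). Here partner A is `F[C:7]F`, which bears C7, and partner B is `C[C:2]1=[CH:3]CCCC1`, which bears C2 and C3.

I begin with the atoms. C7 carries two fluorines and nothing else. C2 and C3 are the two ends of the double bond, inside a six-membered ring. The methyl group stands on C2 and a hydrogen on C3, so the two ends differ. The other four ring atoms are methylene carbons.

Now the bond changes. Two bonds form, C7-C2 and C7-C3. C2-C3 drops to a single bond. The product holds a three-membered ring fused to the six-membered ring.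

That leaves me with open questions. Do the two ends of the double bond take up C7 alike? Where between reactant and product does the transition state lie? Which partner gives electrons?

I take the distances now. The optimised saddle point has lengths of 2.54 Å for C7-C2 and 1.97 Å for C7-C3 at the transition state. For scale, the finished ring has C7-C2 at 1.49 Å at the product end of the path and C7-C3 at 1.48 Å.

Distances alone leave the electronic picture open, so I turn to bond orders. Charges are IAO charges and bond orders are Wiberg bond orders in the IAO basis, at B3LYP-D3(BJ)/def2-SVP. The saddle point carries a C7-C2 bond order of 0.32 at the transition state and a C7-C3 bond order of 0.45. The old double bond stands at a C2-C3 bond order of 1.44. In terms of progress, C7-C2 has made 29% of its change in bond order, and C7-C3 has made 43% of its change in bond order. This is an early transition state. As for the course of the path, the path runs in one stage.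

What motion carries the system across the saddle point? The calculation has a single imaginary frequency of 351i cm-1. Within that motion, C7-C2 makes up 20% of the stretching of the two forming bonds in the imaginary mode, and C7-C3 makes up 80% of the stretching of the two forming bonds in the imaginary mode.

Next, the direction of electron flow. Partner B has given up 0.21 e of charge at the transition state, and partner A has taken up 0.21 e of charge at the transition state. The frontier orbitals bear on the same question: the gap from the HOMO of partner B to the LUMO of partner A at B3LYP-D3(BJ)/def2-SVP, 3.9 eV, is smaller than the gap from the HOMO of partner A to the LUMO of partner B at B3LYP-D3(BJ)/def2-SVP, 8.9 eV.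

Now I need energies. The level here is ωB97M-V/def2-TZVP//B3LYP-D3(BJ)/def2-SVP in the gas phase and the kind of energy electronic energy, save where another is named; a barrier is measured from the separated molecules. What does it take to bend each partner into shape? The electronic distortion energy of partner A at B3LYP-D3(BJ)/def2-SVP in the gas phase, 1.8 kcal/mol, is smaller than that of partner B, 6.6 kcal/mol. Against that cost stands an electronic interaction energy of -11.8 kcal/mol between the two distorted partners at the transition state at B3LYP-D3(BJ)/def2-SVP in the gas phase.

How high is the barrier? The calculation gives a 4.8 kcal/mol barrier above the separated molecules, in electronic energy at ωB97M-V/def2-TZVP//B3LYP-D3(BJ)/def2-SVP in the gas phase.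

Where does the step end? It ends at a reaction energy of -47.8 kcal/mol between the separate, relaxed molecules of the two sides, in electronic energy at ωB97M-V/def2-TZVP//B3LYP-D3(BJ)/def2-SVP in the gas phase.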